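Start with what sits on the reacting atoms. In `C[C:5]#[N+:2][CH2-:7]`, C5 carries a methyl group, N2 stands in the middle of the chain with a formal plus charge, and C7 is a methylene end with a formal minus charge. In `C[C:9]#[C:6]c1cccc(C(F)(F)F)c1`, the triple bond joins C9, which carries a methyl group, to C6, which carries a phenyl ring with a trifluoromethyl group in the meta position. Drawn in full, the step is `C[C:5]#[N+:2][CH2-:7].C[C:9]#[C:6]c1cccc(C(F)(F)F)c1>>C[C:5]1=[N:2][CH2:7][C:6](c2cccc(C(F)(F)F)c2)=[C:9]1C`.

The step drawn here, read from left to right, is a 1,3-dipolar cycloaddition of a nitrile ylide to an alkyne.

Two bonds form, C5-C9 and C7-C6. Each joins an end of the first molecule to one carbon of the triple bond: C5 goes to C9, and C7 goes to C6. A ring of five atoms closes, made of C5, N2, C7, C6 and C9. C9-C6 and C5-N2 are each drawn triple on the left and double on the right. The formal charges on N2 and C7 are gone on the right. In the ring as drawn, the methyl groups on C5 and C9 stand on neighbouring atoms, and the aryl ring on C6 stands next to the methylene carbon C7. The aryl ring and its trifluoromethyl group are drawn alike on both sides, and so are the two methyl groups.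

Two things are open: how high the path climbs, and how far the bonds have come at its top. For the numbers ahead, barriers are counted from the complex of the two partners; unless something else is named they are given in electronic energy, in the gas phase, at B3LYP-D3(BJ)/def2-SVP. Likewise, the bond orders are of Wiberg's kind, in the IAO basis and the charges are IAO charges.

Take the two new bonds, C5-C9 and C7-C6, on the way up. 26% into the stretch of the path in which the bonds change, the electronic energy at B3LYP-D3(BJ)/def2-SVP in the gas phase stands at 11.1 kcal/mol above the complex of the two partners; C5-C9 is 2.38 Å long (bond order 0.20), C7-C6 is 2.66 Å long (0.13).

Where does the transition state lie? The transition state lies at 29% of the stretch of the path in which the bonds change.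

How high does the path climb? The climb comes out as a barrier in electronic energy above the complex of the two partners at B3LYP-D3(BJ)/def2-SVP in the gas phase that comes to 11.2 kcal/mol. Beside that stands a barrier in electronic energy above the complex of the two partners at ωB97M-V/def2-TZVP//B3LYP-D3(BJ)/def2-SVP in the gas phase that comes to 12.7 kcal/mol.

How far have the bond changes come there? Judged by how far the bond changes have come at the transition state, 19% on average (under 40% early, over 60% late), the transition state is early; the per cent of the stretch says where it lies on the way, which is another measure. The path runs in one stage.

Back to C5-C9 and C7-C6, now in the closing ring. 98% into the stretch of the path in which the bonds change, the electronic energy at B3LYP-D3(BJ)/def2-SVP in the gas phase stands at 62.1 kcal/mol below the complex of the two partners; C5-C9 is 1.59 Å long (bond order 1.01), C7-C6 is 1.62 Å long (0.94).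

In the calculation, the point at 98% of that stretch is not the path's end: its energy stands 23.1 kcal/mol above the minimum at the product end of the path. The calculation gives a reaction energy in electronic energy between the minima at the two ends of the path at B3LYP-D3(BJ)/def2-SVP in the gas phase that comes to -85.2 kcal/mol.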